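The reaction as drawn is `COc1c([C:6](=O)/[CH:9]=[CH:2]/c2ccccc2)cc(OC)c2occc12.OCC[S-:1]>>COc1c(/[C:6]([O-])=[CH:9]/[C@@H:2](c2ccccc2)[S:1]CCO)cc(OC)c2occc12`. In the substrate, C6 is the carbonyl carbon, C9 and C2 are the two alkene carbons, and C2 carries a phenyl group. The aryl group on C6 bears two methoxy groups and a fused furan ring. The hydroxyethanethiolate has a negatively charged sulfur, S1, at one end of a two-carbon chain and a hydroxyl group at the other. Between the drawn structures, C2-S1 forms, C9-C2 and the carbonyl C6-O bond fall to single bonds and C6-C9 rises to a double bond. In the product, the oxygen on C6 carries the negative charge.

As drawn, the step is a conjugate addition of a thiolate to an unsaturated carbonyl compound.

The forecaster was shown the drawings, the changing bonds, the method and the questions, and no number. The forecaster reasoned that ion-dipole attraction would hold the two partners together in the gas phase. It thought that the thiolate might also be stabilised by its own hydroxyl group, and that this stabilisation would be partly given up as sulfur reaches C2. The phenyl group on C2 should add to the barrier, because its conjugation with the alkene would be lost. The forecaster judged that the electron-rich aryl ring would make the enone a somewhat poorer acceptor. The forecaster thought that a twist caused by the neighbouring methoxy group would partly offset this. The forecaster argued that a soft and polarisable sulfur anion should add easily, and that nothing would hold the anion back in the gas phase. The forecaster expected an early to middling transition state with a long C2-S1 bond.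

Both energies and geometries were produced by OrbMol v2, a neural network potential. The potential was trained to match ωB97M-V with def2-TZVPD. Geometries and energies both include a correction from a small network taught on similar steps at the potential's target DFT level. Energies are gas-phase electronic energy, measured from the two partners' complex.

What is the barrier? For the addition of S1 to C2, the calculation shows a barrier that comes to 3.2 kcal/mol. The blind guess of 9.0 kcal/mol for the barrier turned out 5.8 kcal/mol too high. The step comes with a reaction energy of -4.7 kcal/mol, between the two end minima. A single conformer and arrangement of the partners was followed, and a lower one may exist.

For the bonds themselves, bond orders (Wiberg) and charges are from GFN2-xTB. The saddle point has a C2-S1 bond order of 0.32 at the transition state, alongside a C9-C2 bond order of 1.50 and a C6-C9 bond order of 1.22. As for distances, the optimised structures show C2-S1 at 1.88 Å at the end of the path and C2-S1 measuring 2.50 Å in the transition state. The forecast of 2.40 Å for C2-S1 lay 0.10 Å too short. The drawing leaves out a hydrogen bond from a hydroxyl hydrogen to S1, present at all three points. The saddle point lies below the separated partners.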